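The groups around the reacting atoms can be read straight off the drawing: `C[C:1]#[N+:7][CH2-:6].N#CC[C:4]1=[CH:5]CCCC1>>C[C:1]1=[N:7][CH2:6][C@H:5]2CCCC[C@@:4]12CC#N`. The step drawn here, read from left to right, is a 1,3-dipolar cycloaddition of a nitrile ylide to an alkene. In the ylide `[CH2-:6][N+:7]#[C:1]C`, C1 carries a methyl group and is triply bonded to N7, which holds the positive charge. N7 also carries C6, a methylene end with the negative charge. The alkene `N#CC[C:4]1=[CH:5]CCCC1` is a cyclohexene with its ring double bond between C4 and C5. C4 bears a cyanomethyl group and a ring methylene, while C5 bears one hydrogen and a ring methylene. Two bonds form: C1-C4 and C6-C5. C4-C5 drops to a single bond. The product `C[C:1]1=[N:7][CH2:6][C@H:5]2CCCC[C@@:4]12CC#N` has a new five-membered ring made of C1, N7, C6, C5 and C4, fused to the six-membered ring along C4-C5. The triple bond of the ylide is drawn as a carbon-nitrogen double bond in this new ring. C4 now bears four carbons, one of them in the cyanomethyl group, and C5 bears three carbons and a hydrogen. Both are drawn as stereocentres. Both barriers are electronic energies in the gas phase, counted from the separated molecules, on geometries from B3LYP-D3(BJ)/def2-SVP. Between M06-2X/def2-TZVP and ωB97M-V/def2-TZVP this step's barrier moves by -0.5 kcal/mol: from 7.9 kcal/mol to 7.4 kcal/mol. Of its class 250 steps are computed alike: for them that move has a median of -0.2 kcal/mol, and eight of ten lie between -0.5 kcal/mol and +0.1 kcal/mol: this step lies at the lower edge of that span. The class's median move, -0.2 kcal/mol, is slight, and the allowance is what counts; on a next step computed alike the M06-2X/def2-TZVP barrier and the class's median together estimate the barrier that ωB97M-V/def2-TZVP would give, allowance 0.3 kcal/mol: no fewer than eight of ten counted steps lay within the allowance. Taken as it is, this step's barrier at M06-2X/def2-TZVP misses the one at ωB97M-V/def2-TZVP by 0.5 kcal/mol; with the median added the sum reads 7.7 kcal/mol and misses by 0.3 kcal/mol: within the allowance. This step is not among the 250 steps counted.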